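Which bonds change in the reaction `O=[C:6]1[CH:7]=[C:8](c2ccccc2)[C@H:2]1c1ccncc1>>O=[C:6]=[CH:7]/[C:8](c1ccccc1)=[CH:2]\c1ccncc1`, and how high is its barrier?

C2, the saturated ring carbon, carries one hydrogen and a pyridyl group joined through the ring carbon opposite the pyridine nitrogen, and it is a stereocentre as drawn. On one side of C2 stands C8, which carries a phenyl group. On the other side stands C6, the carbonyl carbon with its oxygen. C7 carries one hydrogen and lies between C6 and C8.

As drawn, from left to right, this step is an electrocyclic ring opening of a cyclobutenone to a vinylketene.

The four-membered ring of the reactant runs C6, C7, C8, C2 and back to C6. Within it, C7-C8 is the drawn carbon-carbon double bond, while C6-C7, C8-C2 and C6-C2 are drawn single. The phenyl group and the pyridyl group stand on neighbouring ring atoms, and the carbonyl oxygen stands on the ring atom bonded to C2.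

One bond breaks: C6-C2, the ring bond between the carbonyl carbon and the carbon with the pyridyl group. No bond forms between atoms that are apart in the reactant. The other three bonds change order. C6-C7 rises to a double bond. C8-C2 rises to a double bond. C7-C8 drops to a single bond. The carbon-oxygen bond on C6 is drawn double on both sides of the arrow, and the phenyl and pyridyl rings are drawn unchanged.

The product is an open chain: C6 now bears two double bonds, one to oxygen and one to C7, and the new double bond C8-C2 links the phenyl-bearing carbon to the carbon with the pyridyl group.

Both barriers count from the minimum at the reactant end of the path, at B3LYP-D3(BJ)/def2-SVP in the gas phase, with geometries and harmonic frequencies of that level; in this class one molecule passes through the saddle point.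

Added here is the change in zero-point energy, the energy that a molecule's vibrations keep even at absolute zero.

23.7 kcal/mol in electronic energy, 22.1 kcal/mol with zero-point energy: a correction of -1.6 kcal/mol.

In the 96 reactions counted for this class the median correction is -1.6 kcal/mol, four in five from -1.8 kcal/mol to -1.4 kcal/mol.

What to try on a further reaction of the class: take off 1.6 kcal/mol, allow a margin of 0.2 kcal/mol; at least four cases in five stayed inside that.

23.7 kcal/mol less 1.6 kcal/mol leaves 22.1 kcal/mol; computed: 22.1 kcal/mol; the gap, 0.0 kcal/mol, lies inside the margin.

How often such an estimate holds was counted on some computed cases of the class; for further cases it may hold less often.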